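Two bonds carry the step in `C/[CH:6]=[CH:1]\[CH2:4][O:3]/[CH:8]=[CH:5]/Br`: C5-C6 forms and O3-C4 breaks. Around them the drawn structures shift their double bonds. C8-O3 rises to a double bond, and C4-C1 rises to a double bond. C5-C8 drops to a single bond, and C1-C6 drops to a single bond. The outcome is the aldehyde `C[C@H:6]([CH:1]=[CH2:4])[C@H:5](Br)[CH:8]=[O:3]`, with bromine on C5 and a methyl group on C6. At the transition state the reacting atoms form a ring of six atoms in a boat shape. How high is this saddle point, and how does the answer depend on what is counted as energy, on the level of theory and on the medium? A convention comes before any value: barriers are counted from the reactant at its lowest located minimum; unless something else is named they are given in electronic energy, in the gas phase, at ωB97M-V/def2-TZVP//B3LYP-D3(BJ)/def2-SVP. Under that convention the saddle point stands as a 35.8 kcal/mol barrier in electronic energy above the reactant at its lowest located minimum at ωB97M-V/def2-TZVP//B3LYP-D3(BJ)/def2-SVP in the gas phase.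

The kind of energy is varied next. Zero-point energy is the vibrational energy that a molecule keeps even in its lowest vibrational state. Including it leads to a 33.9 kcal/mol barrier in electronic energy with zero-point energy above the reactant at its lowest located minimum at ωB97M-V/def2-TZVP//B3LYP-D3(BJ)/def2-SVP in the gas phase. The thermal terms then lead to a 33.6 kcal/mol barrier in enthalpy above the reactant at its lowest located minimum at ωB97M-V/def2-TZVP//B3LYP-D3(BJ)/def2-SVP in the gas phase. With the entropy term the calculation finds a 34.8 kcal/mol barrier in free energy (harmonic, 1 atm) above the reactant at its lowest located minimum at ωB97M-V/def2-TZVP//B3LYP-D3(BJ)/def2-SVP in the gas phase. What does the treatment of the low modes do? For that step, going from electronic energy to free energy (low modes after Grimme, 1 atm) at B3LYP-D3(BJ)/def2-SVP in the gas phase lowers the barrier, counted from the reactant at its lowest located minimum, by 1.3 kcal/mol. At the other standard state the result is a 34.6 kcal/mol barrier in free energy (low modes after Grimme, 1 M) above the reactant at its lowest located minimum at ωB97M-V/def2-TZVP//B3LYP-D3(BJ)/def2-SVP in the gas phase.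

The level of theory is varied on fixed geometries. In detail, keeping the structures of the saddle point and of the minima on both sides as B3LYP-D3(BJ)/def2-SVP gave them, the barrier in electronic energy above the reactant at its lowest located minimum in the gas phase is 29.3 kcal/mol at B3LYP-D3(BJ)/def2-SVP, 31.3 kcal/mol at B3LYP/6-31G(d), 37.4 kcal/mol at M06-2X/def2-TZVP, 35.8 kcal/mol at ωB97X-D/def2-TZVP and 35.8 kcal/mol at ωB97M-V/def2-TZVP. Each level can also be set against the level of the geometry. For one of them, going from B3LYP-D3(BJ)/def2-SVP to B3LYP/6-31G(d)//B3LYP-D3(BJ)/def2-SVP, in electronic energy in the gas phase, raises the barrier, counted from the reactant at its lowest located minimum, by 2.0 kcal/mol. For another, going from B3LYP-D3(BJ)/def2-SVP to M06-2X/def2-TZVP//B3LYP-D3(BJ)/def2-SVP, in electronic energy in the gas phase, raises the barrier, counted from the reactant at its lowest located minimum, by 8.1 kcal/mol. For a third, going from B3LYP-D3(BJ)/def2-SVP to ωB97X-D/def2-TZVP//B3LYP-D3(BJ)/def2-SVP, in electronic energy in the gas phase, raises the barrier, counted from the reactant at its lowest located minimum, by 6.5 kcal/mol.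

The medium comes at the end, with two continuum models for each of two solvents. For toluene, going from the gas phase to a conductor-like polarizable continuum model of toluene at B3LYP-D3(BJ)/def2-SVP, in electronic energy, moves the barrier, counted from the reactant at its lowest located minimum, by 0.6 kcal/mol, which counts as about the same. In the other toluene model, going from the gas phase to the SMD (solvation model based on density) continuum model of toluene at B3LYP-D3(BJ)/def2-SVP, in electronic energy, moves the barrier, counted from the reactant at its lowest located minimum, by 0.5 kcal/mol, which counts as about the same. For acetonitrile, going from the gas phase to a conductor-like polarizable continuum model of acetonitrile at B3LYP-D3(BJ)/def2-SVP, in electronic energy, lowers the barrier, counted from the reactant at its lowest located minimum, by 1.2 kcal/mol. In the other acetonitrile model, going from the gas phase to the SMD (solvation model based on density) continuum model of acetonitrile at B3LYP-D3(BJ)/def2-SVP, in electronic energy, moves the barrier, counted from the reactant at its lowest located minimum, by 0.9 kcal/mol, which counts as about the same.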